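`C[Si](C)(C)[C:2]1=[C:4](C(F)(F)F)[CH2:9][CH2:7]1`

Start with what you can read off the drawing. The ring has four members and one double bond. A trimethylsilyl group sits on C2 and a trifluoromethyl group sits on C4, one substituent on each alkene carbon. Next to them stand the two methylene carbons: C7 is bonded to C2, C9 is bonded to C4, and C7 and C9 are bonded to each other. Neither methylene carbon bears any group. Here is the step as drawn: `C[Si](C)(C)[C:2]1=[C:4](C(F)(F)F)[CH2:9][CH2:7]1>>C[Si](C)(C)[C:2]([C:4](C(F)(F)F)=[CH2:9])=[CH2:7]`. The step drawn here, read from left to right, is an electrocyclic ring opening of a cyclobutene.

What changes between the two sides? C9-C7 breaks. C9-C4 rises to a double bond and C2-C7 rises to a double bond, while C4-C2 drops to a single bond. The silyl group stays on C2 and the trifluoromethyl group stays on C4. You now have an open chain with these two groups on its inner carbons and with C7 and C9 as its methylene ends.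

What could you expect from these structures alone? The forecaster reasoned that the opening would run as one concerted motion. It expected one transition state and no intermediate. The forecaster thought that the silyl group and the trifluoromethyl group would act on the same pi system and largely offset each other. It expected a barrier close to that of unsubstituted cyclobutene, perhaps a little lower. The forecaster reasoned that the opening would be strongly exothermic. The forecaster concluded that so strong a driving force would make the transition state early.

Now to the calculation. Unless the sentence names something else, read every energy as electronic energy at B3LYP-D3(BJ)/def2-SVP in the gas phase and every barrier as measured from the minimum at the reactant end of the path. By bond order is meant the Wiberg bond order in the IAO basis. Keep your eye on C9-C7, the bond that breaks. Once 25% of the stretch of the path in which the bonds change lies behind, the electronic energy at B3LYP-D3(BJ)/def2-SVP in the gas phase has come to 31.6 kcal/mol above the minimum at the reactant end of the path; C9-C7 measures 1.99 Å (bond order 0.81).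

Where does the transition state lie? The transition state is reached at 40% of the stretch of the path in which the bonds change. As to its position, the blind forecast that the transition state would be early does not hold: at the transition state the breaking bond stands at 40% of its change in bond order; under 40% counts as early and over 60% as late, so it is central; the per cent of the stretch measures something else, the place on the way.

How high is the transition state? The calculation finds a 37.8 kcal/mol barrier in electronic energy above the minimum at the reactant end of the path at ωB97M-V/def2-TZVP//B3LYP-D3(BJ)/def2-SVP in the gas phase. Next to that stands a 35.9 kcal/mol barrier in electronic energy above the minimum at the reactant end of the path at B3LYP-D3(BJ)/def2-SVP in the gas phase. The blind forecast of 31.0 kcal/mol for the barrier in electronic energy above the minimum at the reactant end of the path at B3LYP-D3(BJ)/def2-SVP in the gas phase turned out 4.9 kcal/mol too low.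

And how many stages does the path have? The blind forecast that the path would run in one stage holds: the path has a single stage.

Return to C9-C7 once more. Once 96% of the stretch of the path in which the bonds change lies behind, the electronic energy at B3LYP-D3(BJ)/def2-SVP in the gas phase has come to 6.7 kcal/mol above the minimum at the reactant end of the path; C9-C7 measures 2.60 Å (bond order 0.12). The point at 96% of that stretch is not the path's end: its energy stands 11.4 kcal/mol above the minimum at the product end of the path. For the step as drawn, the calculation gives a -4.7 kcal/mol reaction energy in electronic energy between the minima at the two ends of the path at B3LYP-D3(BJ)/def2-SVP in the gas phase.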